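`COC(=O)C[N:4](C)C.C#C[CH2:8][Br:7]`

Reading the drawing first: N4 carries two methyl groups and a methylene, and that methylene leads straight to the methyl ester. C8 is a methylene with Br7 on one side and the alkyne on the other. Written out, the step is `COC(=O)C[N:4](C)C.C#C[CH2:8][Br:7]>>C#C[CH2:8][N+:4](C)(C)CC(=O)OC.[Br-:7]`. So N4-C8 forms and C8-Br7 breaks, and the bromine leaves as bromide. N4 has three carbon neighbours on the left and four on the right, and it ends up with a formal positive charge. C8 keeps its two hydrogens and its bond to the alkyne carbon. The ester and the alkyne hold no bond that changes. As drawn, from left to right, this step is a Menshutkin reaction (an amine with an alkyl halide).

The forecaster expected one pass over a single transition state with no intermediate. It pictured the two bond changes as coupled in one event. It reasoned that the neutral partners would stay stabilized relative to the ion pair even in a polar medium. The forecaster expected the stretching of C8-Br7 to run ahead of the formation of N4-C8 along the path. The transition state should then sit past the midpoint of the path, which would make it late. The forecaster judged that the ester group one carbon away from N4 would weaken the nitrogen somewhat as a nucleophile. It thought that the triple bond next to C8 should ease the displacement and that bromide should leave readily. It guessed a number for the barrier from these points.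

Now the calculation. Conventions for these notes: energies are given in electronic energy at B3LYP-D3(BJ)/ma-def2-SVP (with p functions on hydrogen) in a conductor-like polarizable continuum model of acetonitrile, unless something else is named, and a barrier is counted from the complex of the two partners; the geometries were optimised in that medium too. For the bonds, by bond order is meant the Wiberg bond order in the IAO basis, by charge the IAO charge.

The atoms to watch are N4, C8 and Br7. 25% into the stretch of the path in which the bonds change, the electronic energy at B3LYP-D3(BJ)/ma-def2-SVP (with p functions on hydrogen) in a conductor-like polarizable continuum model of acetonitrile stands at 5.8 kcal/mol above the complex of the two partners; N4-C8 is 2.46 Å long (bond order 0.16), C8-Br7 is 2.33 Å long (0.64).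

Where does the transition state lie? The transition state lies at 39% of the stretch of the path in which the bonds change. The blind forecast that the transition state would be late does not hold: judged by how far the bond changes have come, the transition state is early.

How high is that saddle point? Here the calculation finds a 6.8 kcal/mol barrier in electronic energy above the complex of the two partners at B3LYP-D3(BJ)/ma-def2-SVP (with p functions on hydrogen) in a conductor-like polarizable continuum model of acetonitrile. The same saddle point carries a 13.6 kcal/mol barrier in electronic energy above the complex of the two partners at ωB97M-V/def2-TZVP//B3LYP-D3(BJ)/ma-def2-SVP (with p functions on hydrogen) in a conductor-like polarizable continuum model of acetonitrile. For the height, the blind forecast of 16.0 kcal/mol for the barrier in electronic energy above the complex of the two partners at B3LYP-D3(BJ)/ma-def2-SVP (with p functions on hydrogen) in a conductor-like polarizable continuum model of acetonitrile lies 9.2 kcal/mol over the calculated value.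

The blind forecast that C8-Br7 would change before N4-C8 along the path has the numbers leaning for it: they put C8-Br7 ahead, though not by enough on every measure for a firm call.

Back to N4, C8 and Br7. 48% into the stretch of the path in which the bonds change, the electronic energy at B3LYP-D3(BJ)/ma-def2-SVP (with p functions on hydrogen) in a conductor-like polarizable continuum model of acetonitrile stands at 6.2 kcal/mol above the complex of the two partners; N4-C8 is 2.22 Å long (bond order 0.35), C8-Br7 is 2.56 Å long (0.38).

At 48% of that stretch the path is not yet at its end: the energy there lies 29.7 kcal/mol above the minimum at the product end of the path. The calculation gives a -23.5 kcal/mol reaction energy in electronic energy between the minima at the two ends of the path at B3LYP-D3(BJ)/ma-def2-SVP (with p functions on hydrogen) in a conductor-like polarizable continuum model of acetonitrile. The blind forecast that the neutral partners would stay stabilized relative to the ion pair does not hold at this level.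

How many stages does the path have? The blind forecast that the path would run in one stage holds: the path has a single stage.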